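`O=[C:1]1[CH:6]=[C:5](Cl)[C@@H:8]1Oc1ccccc1`

Let us begin with what the drawing on the board gives us. The ring on the left has four carbons. C1 bears the carbonyl oxygen and has C6 and C8 as its ring neighbours. C6 bears one hydrogen and is double-bonded to C5. C5 bears a chlorine. C8 bears one hydrogen and a phenoxy group, and it is joined to both C5 and C1. The whole step as drawn is `O=[C:1]1[CH:6]=[C:5](Cl)[C@@H:8]1Oc1ccccc1>>O=[C:1]=[CH:6]/[C:5](Cl)=[CH:8]/Oc1ccccc1`.

Now we compare the two sides of the arrow. One bond breaks, C1-C8. C1-C6 rises to a double bond, so C1 ends up with two double bonds, one to oxygen and one to C6. C5-C8 rises to a double bond. C6-C5 drops to a single bond. The chlorine stays on C5 and the phenoxy group stays on C8. The step drawn here, read from left to right, is an electrocyclic ring opening of a cyclobutenone to a vinylketene.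

What might we expect from these structures alone? The forecaster argued that the phenoxy group should swing outward and away from the forming ketene. It reasoned that the oxygen lone pair would then feed the breaking bond and make the barrier lower than in the unsubstituted cyclobutenone. The forecaster judged that this help would be weighed against the cost of breaking a ring carbon-carbon bond, and that the height of the barrier should come from that balance. The forecaster expected the step to be roughly thermoneutral or mildly exothermic, so the transition state should be neither especially early nor late. The forecaster pictured the saddle point with the breaking bond well stretched and the rotation only part done, and it concluded that the transition state should be central. The forecaster assumed that bond breaking and rotation would run as one coupled motion with no intermediate, so the path should have a single stage.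

Now we walk along the path, and we need our conventions on the board for that. Energies are given in electronic energy at B3LYP-D3(BJ)/def2-SVP in the gas phase, unless something else is named, and a barrier is counted from the minimum at the reactant end of the path. The charges are IAO charges and the bond orders are of Wiberg's kind, in the IAO basis. The bond to keep our eyes on is C1-C8, the one that breaks. What do we see near the reactant end of the path? At 3% of the stretch of the path in which the bonds change the electronic energy at B3LYP-D3(BJ)/def2-SVP in the gas phase is 6.3 kcal/mol above the minimum at the reactant end of the path, with C1-C8 at 1.65 Å (bond order 0.82).

Now we follow the breaking bond along that stretch. C1-C8 is half changed at 54% of the stretch of the path in which the bonds change. Where does the transition state lie? The transition state lies at 58% of that stretch. What does the breaking bond look like there? At 58% of the stretch of the path in which the bonds change the electronic energy at B3LYP-D3(BJ)/def2-SVP in the gas phase is 19.1 kcal/mol above the minimum at the reactant end of the path, with C1-C8 at 2.10 Å (bond order 0.40). At 58% of that stretch the path is not yet at its end: the energy there lies 21.0 kcal/mol above the minimum at the product end of the path. The step has a reaction energy in electronic energy between the minima at the two ends of the path at B3LYP-D3(BJ)/def2-SVP in the gas phase that comes to -1.9 kcal/mol.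

How high is the barrier over this path? The calculation gives a barrier in electronic energy above the minimum at the reactant end of the path at B3LYP-D3(BJ)/def2-SVP in the gas phase that comes to 19.1 kcal/mol. Right beside it we write a barrier in electronic energy above the minimum at the reactant end of the path at ωB97M-V/def2-TZVP//B3LYP-D3(BJ)/def2-SVP in the gas phase that comes to 23.2 kcal/mol. The blind forecast of 24.0 kcal/mol for the barrier in electronic energy above the minimum at the reactant end of the path at B3LYP-D3(BJ)/def2-SVP in the gas phase was 4.9 kcal/mol too high.

That leaves the position of the saddle point: the blind forecast that the transition state would be central holds: judged by how far the bond changes have come, the transition state is central. There remains the shape of the path as a whole. The forecast that the path would run in one stage holds: the path has a single stage.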